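Notes to self on the ring contraction of `O=c1cc(O)o[nH]1` to `O=C=CC1(O)NO1`. The forecaster could see the two drawn structures, the list of bonds that change, and what was being asked. It could see no energy, no distance and no bond order from the calculation, which is the point of keeping these notes.

What the drawing says, with labels: `O[c:9]1o[nH:6][c:7](=[O:2])[cH:5]1>>O[C:9]1([CH:5]=[C:7]=[O:2])O[NH:6]1`. The reactant is a five-membered ring that holds N6, C7, C5, C9 and a ring oxygen. C7 carries the carbonyl oxygen O2, and C9 carries a hydroxyl group. N6-C7 breaks. N6-C9 forms. The product therefore has a three-membered ring made of C9, N6 and the ring oxygen, and C5, C7 and O2 hang off C9 as a ketene chain. The reacting atoms N6, C7, C5 and C9 make up a ring of four atoms at the transition state.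

Now the forecast. The forecaster pictured the nitrogen migrating across the three carbons C7, C5 and C9, and it reasoned that a shift of this kind would have no easy path in a single event. It expected the product to be costly on three counts: the cyclic delocalization of the reactant would be gone, a small ring with a nitrogen-oxygen bond would have to be built, and a cumulated ketene would appear. From these costs the forecaster concluded that the step should run strongly against the energy gradient, and that the transition state should look like the product. The forecaster thought that the hydroxyl group would make C9 a poor partner for the incoming nitrogen. It also thought that O2 could take up the electrons released at C7, and it judged that this would help only slightly. Its barrier guess was therefore expected to lie above the range of ordinary pericyclic steps. For the geometry, the forecaster pictured a bridged nitrogen that should stand roughly equidistant from C7 and C9, and it expected the nitrogen to be somewhat closer to C9.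

Then the calculation, geometry first. At the saddle point it gives N6-C9 at 1.73 Å and N6-C7 at 1.83 Å at the transition state. For reference, the old bond starts from an N6-C7 distance of 1.44 Å at the reactant end of the path, and the new one ends as an N6-C9 distance of 1.44 Å at the product end of the path. On the course of the path, along the path the bonds change in one stage.

A convention before anything on how far the bonds have come: the bond orders are of Wiberg's kind, in the IAO basis and the charges are IAO charges, at B3LYP-D3(BJ)/def2-SVP. The calculation gives a bond order of 0.45 for N6-C9 at the transition state and a bond order of 0.51 for N6-C7. On the scale from reactant to product, the two forming and breaking bonds have made 49% of their change in bond order on average. The chain that ends up as the ketene shows a bond order of 1.38 for C7-C5 and a bond order of 1.91 for C7-O2. As for the migrating nitrogen, the calculation puts -0.20 e on N6 at the reactant end of the path and -0.31 e on N6 at the transition state.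

Energies need their convention too: barriers are counted from the minimum at the reactant end of the path; unless something else is named they are given in electronic energy, in the gas phase, at M06-2X/def2-TZVP//B3LYP-D3(BJ)/def2-SVP. The calculation gives a reaction energy of 38.0 kcal/mol in electronic energy between the minima at the two ends of the path at M06-2X/def2-TZVP//B3LYP-D3(BJ)/def2-SVP in the gas phase. For the climb to the saddle point, on this one geometry the barrier in electronic energy above the minimum at the reactant end of the path in the gas phase comes to 76.0 kcal/mol at B3LYP-D3(BJ)/def2-SVP, 74.8 kcal/mol at ωB97M-V/def2-TZVP and 76.3 kcal/mol at M06-2X/def2-TZVP.

Verdicts, item by item, for my own calibration on this case. On the height: the blind forecast of 52.0 kcal/mol for the barrier in electronic energy above the minimum at the reactant end of the path at M06-2X/def2-TZVP//B3LYP-D3(BJ)/def2-SVP in the gas phase came out 24.3 kcal/mol too low. On where the saddle point sits along the path: the blind forecast that the transition state would be late does not hold: this is a central transition state. On the new bond: the blind forecast of 1.95 Å for N6-C9 at the transition state came out 0.22 Å too long. On the old bond: the forecast of 2.05 Å for N6-C7 came out 0.22 Å too long.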